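Open your notes at this drawing, and let us read it group by group: `[CH:1]#[N+:4][CH2-:2].CC(C)(C)[CH:6]=[C:8](C)C>>CC(C)(C)[C@H:6]1[CH:1]=[N:4][CH2:2][C:8]1(C)C`. Start with the partner `[CH:1]#[N+:4][CH2-:2]`. You have a three-atom chain. At one end sits C1, which carries a single hydrogen and no other group. In the middle sits N4, with a positive formal charge. At the other end sits C2, a methylene end with a negative formal charge.

Now turn to the partner `C[C:8](C)=[CH:6]C(C)(C)C`, where you will find the groups. Its double bond joins C6 and C8. C6 carries one hydrogen and a tert-butyl group, and C8 carries two methyl groups. All of the substitution at the reacting carbons therefore lies on this alkene side.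

The step drawn here, read from left to right, is a 1,3-dipolar cycloaddition of a nitrile ylide to an alkene.

Next, go across the arrow and read the labels on the right side. The product, `CC(C)(C)[C@H:6]1[CH:1]=[N:4][CH2:2][C:8]1(C)C`, is a five-membered ring. You will find C1 joined to C6 and C2 joined to C8, so two bonds form: C1-C6 and C2-C8. C6-C8 drops to a single bond, and C1-N4 drops from a triple to a double bond. C6 keeps its hydrogen and its tert-butyl group, and C8 keeps both of its methyl groups. The formal charges of the left side are gone from the drawn product.

Three things remain open for you: where the transition state lies, how high it stands, and how far the forming bonds have come there. To follow them, you need two conventions. Throughout, energies are given in electronic energy at B3LYP-D3(BJ)/def2-SVP in the gas phase and a barrier is counted from the complex of the two partners, unless something else is named. Also, bond orders are Wiberg bond orders in the IAO basis.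

Now keep your eye on the pairs C1 and C6, and C2 and C8. At 4% of the stretch of the path in which the bonds change, the electronic energy at B3LYP-D3(BJ)/def2-SVP in the gas phase is 8.7 kcal/mol above the complex of the two partners, with C1-C6 at 2.73 Å (bond order 0.07), C2-C8 at 2.71 Å (0.06).

Where does the transition state lie? The transition state is reached at 32% of the stretch of the path in which the bonds change.

How high is it? The calculation gives a 13.9 kcal/mol barrier above the complex of the two partners, in electronic energy at B3LYP-D3(BJ)/def2-SVP in the gas phase. Alongside it stands a 15.6 kcal/mol barrier above the complex of the two partners, in electronic energy at ωB97M-V/def2-TZVP//B3LYP-D3(BJ)/def2-SVP in the gas phase.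

How far have the forming bonds come at that point? Early or late is judged here by the bond orders: on average the two forming bonds have come 26% of their way at the transition state (early under 40%, late over 60%), which makes it early; the place on the way, in per cent of the stretch, is a second measure.

Along the path the bonds change in one stage.

And where do C1-C6 and C2-C8 stand once the stretch is complete? At 100% of the stretch of the path in which the bonds change, the electronic energy at B3LYP-D3(BJ)/def2-SVP in the gas phase is 47.9 kcal/mol below the complex of the two partners, with C1-C6 at 1.72 Å (bond order 0.92), C2-C8 at 1.64 Å (0.94).

Note that at 100% of that stretch the path is not yet at its end: the energy there lies 13.4 kcal/mol above the minimum at the product end of the path.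

For the step as a whole, you have a reaction energy that comes to -61.3 kcal/mol between the minima at the two ends of the path, in electronic energy at B3LYP-D3(BJ)/def2-SVP in the gas phase. B3LYP-D3(BJ)/def2-SVP puts this step's reaction energy too high: on the same geometries ωB97M-V/def2-TZVP gives -69.6 kcal/mol.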